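`Cl/[CH:6]=[CH:4]/[CH:5]=[CH2:1].FC(F)[CH:2]=[O:7]`

One position varies, and I fix it straight away: the group on C2, the carbon of the aldehyde. Four groups are tried there: difluoromethyl, 2-chlorophenyl, 2-methoxyphenyl and acetoxymethyl. The other partner stays the same throughout. It is the diene `[CH2:1]=[CH:5]/[CH:4]=[CH:6]/Cl`, with chlorine on C6 and a bare methylene end at C1.

I draw the difluoromethyl case with its labels: `Cl/[CH:6]=[CH:4]/[CH:5]=[CH2:1].FC(F)[CH:2]=[O:7]>>FC(F)[C@@H:2]1[CH2:1][CH:5]=[CH:4][C@@H:6](Cl)[O:7]1`. Now I read off what all four share. C1-C2 forms. C6-O7 forms. C2-O7 drops to a single bond. C1-C5 and C4-C6 each drop to a single bond, and C5-C4 rises to a double bond. The reacting atoms form a ring of six atoms at the transition state.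

Where does the variation sit? Directly on a reacting atom, C2, outside the ring that closes. I sort the groups as drawn. Two attach through a carbon of a benzene ring: 2-chlorophenyl and 2-methoxyphenyl. Each of these has its substituent on the ring carbon next to the point of attachment. Two attach through a saturated carbon: difluoromethyl, whose carbon carries two fluorines, and acetoxymethyl, a methylene bearing the oxygen of an ester group.

So two questions are open. How high is each barrier? And which other quantity changes from member to member along with it?

I need energies now. Energies are given in electronic energy at ωB97M-V/def2-TZVP//B3LYP-D3(BJ)/def2-SVP in the gas phase and a barrier is counted from the separated molecules, unless something else is named. Each member's transition state is the exo one; the endo paths are not compared here.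

I set one member from each drawn pair side by side. In the calculation, the barrier in electronic energy above the separated molecules at ωB97M-V/def2-TZVP//B3LYP-D3(BJ)/def2-SVP in the gas phase for the 2-chlorophenyl member, 24.3 kcal/mol, is higher than that for the difluoromethyl member, 18.7 kcal/mol. Then the remaining two. The computed values are close: the barrier in electronic energy above the separated molecules at ωB97M-V/def2-TZVP//B3LYP-D3(BJ)/def2-SVP in the gas phase for the 2-methoxyphenyl member, 25.5 kcal/mol, and that for the acetoxymethyl member, 24.8 kcal/mol, are about the same. Across the four I get a range of 6.8 kcal/mol between the lowest and the highest value of the barrier in electronic energy above the separated molecules at ωB97M-V/def2-TZVP//B3LYP-D3(BJ)/def2-SVP in the gas phase in the series.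

Next I look at the saddle points. For charges and for bond progress, the charges are IAO charges and the bond orders are of Wiberg's kind, in the IAO basis, at B3LYP-D3(BJ)/def2-SVP. I take the lengths one bond at a time, beginning with C1-C2. On the optimised structures, in rising order of the length of C1-C2 at the transition state: the difluoromethyl member, 2.02 Å, and the acetoxymethyl member, 2.03 Å, about the same; the 2-chlorophenyl member, 2.08 Å, and the 2-methoxyphenyl member, 2.09 Å, about the same. Now C6-O7. Here, in rising order of the length of C6-O7 at the transition state: the 2-methoxyphenyl member, 1.94 Å, and the 2-chlorophenyl member, 1.96 Å, about the same; the acetoxymethyl member, 2.07 Å; the difluoromethyl member, 2.12 Å.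

Which new bond has come further in the two members with a saturated carbon on C2? C1-C2 is further along than C6-O7 at the transition state of the difluoromethyl member. Also, at the transition state of the acetoxymethyl member, C1-C2 is further along than C6-O7.

Where on the path does each saddle point sit? The transition state of the difluoromethyl member is early, and the transition state of the acetoxymethyl member is early. For the other pair, the transition state of the 2-chlorophenyl member is central, and the transition state of the 2-methoxyphenyl member is central.

I check the carbon that carries the group. The calculation places a charge of 0.12 e on C2 at the transition state of the difluoromethyl member beside a charge of 0.15 e on C2 at the transition state of the acetoxymethyl member. For the benzene-ring pair I find a charge of 0.14 e on C2 at the transition state of the 2-chlorophenyl member beside a charge of 0.14 e on C2 at the transition state of the 2-methoxyphenyl member.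

One quantity remains, the reaction energy. From the calculation, in rising order of the reaction energy in electronic energy between the separate, relaxed molecules of the two sides at ωB97M-V/def2-TZVP//B3LYP-D3(BJ)/def2-SVP in the gas phase: the difluoromethyl member, -38.5 kcal/mol; the acetoxymethyl member, -33.9 kcal/mol; the 2-chlorophenyl member, -31.2 kcal/mol; the 2-methoxyphenyl member, -30.1 kcal/mol. Does the reaction energy go along with the barrier here?

Among the four members, in every pair that differs in both, the lower barrier in electronic energy above the separated molecules at ωB97M-V/def2-TZVP//B3LYP-D3(BJ)/def2-SVP in the gas phase goes with the lower reaction energy between the separate, relaxed molecules of the two sides.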